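`O=[N+]([O-])c1c[c:8]2c(cc1F)[c:2]([C:5](=[O:6])[O-:4])[n:9][o:7]2`

The question is what exchanging the nitro group for a cyclopropyl group does to the barrier and the transition state of this ring opening with loss of carbon dioxide.

Both reactions share one core and one set of drawn bond changes. A carboxylate, with C5 as its carbon, sits on C2 of a five-membered ring made of C2, N9, O7, C8 and a fused benzene carbon, and the benzene ring carries a fluorine. For the nitro member the reaction is `O=[N+]([O-])c1c[c:8]2c(cc1F)[c:2]([C:5](=[O:6])[O-:4])[n:9][o:7]2>>[O:6]=[C:5]=[O:4].O=[N+]([O-])c1c[c:8]([O-:7])c([C:2]#[N:9])cc1F`. C5-C2 breaks and N9-O7 breaks, in the same step. Carbon dioxide leaves with C5, C2 and N9 end as the cyano group, and O7 stays on C8 as an oxide oxygen with the negative charge.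

What differs is one group: nitro in `[O:6]=[C:5]([O-:4])[c:2]1[n:9][o:7][c:8]2cc([N+](=O)[O-])c(F)cc12`, cyclopropyl in `[O:6]=[C:5]([O-:4])[c:2]1[n:9][o:7][c:8]2cc(C3CC3)c(F)cc12`. It stands on the benzene ring, on the carbon beside the one bearing fluorine and across the ring from the fused carbon bearing C2. One ring carbon with its hydrogen separates it from C8. It stands on no atom whose bonds break, and next to none.

How high is the barrier in each member, and what happens at the transition state? Unless something else is named, barriers are counted from the reactant at its lowest located minimum and given in electronic energy, in a conductor-like polarizable continuum model of acetonitrile, at ωB97M-V/def2-TZVP//B3LYP-D3(BJ)/ma-def2-SVP (with p functions on hydrogen); the geometries were optimised in that medium too. In the calculation, going from the nitro member to the cyclopropyl member raises the barrier in electronic energy above the reactant at its lowest located minimum at ωB97M-V/def2-TZVP//B3LYP-D3(BJ)/ma-def2-SVP (with p functions on hydrogen) in a conductor-like polarizable continuum model of acetonitrile by 1.9 kcal/mol, from 27.5 kcal/mol to 29.4 kcal/mol.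

Now the transition states. The bond orders are of Wiberg's kind, in the IAO basis and the charges are IAO charges, at B3LYP-D3(BJ)/ma-def2-SVP (with p functions on hydrogen). The group's ring is joined to O7 through C8. The bond to look at is then N9-O7, set against C5-C2. Which of the two has come further in each member? At the transition state of the nitro member, N9-O7 is further along than C5-C2, and at the transition state of the cyclopropyl member, C5-C2 is less advanced than N9-O7. Set side by side, the two members are about the same in the share of its change in bond order that C5-C2 has made, the share of its change in bond order that N9-O7 has made, the charge on C5 and the charge on C2, all at the transition state. Along the path, the transition state is central in both members. As for where the step ends, the reaction energy in electronic energy between the separate, relaxed molecules of the two sides at ωB97M-V/def2-TZVP//B3LYP-D3(BJ)/ma-def2-SVP (with p functions on hydrogen) in a conductor-like polarizable continuum model of acetonitrile for the cyclopropyl member, -21.4 kcal/mol, is higher than that for the nitro member, -24.8 kcal/mol.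

What charge sits on the two atoms of the breaking N9-O7 bond? On the nitrogen, the charge on N9 at the transition state of the cyclopropyl member, -0.22 e, is more negative than that at the transition state of the nitro member, -0.18 e. On the oxygen, the charge on O7 at the transition state of the nitro member, -0.49 e, is more positive than that at the transition state of the cyclopropyl member, -0.53 e.

Does the charge on O7 at the transition state go along with the barrier here?

In this pair the lower barrier in electronic energy above the reactant at its lowest located minimum at ωB97M-V/def2-TZVP//B3LYP-D3(BJ)/ma-def2-SVP (with p functions on hydrogen) in a conductor-like polarizable continuum model of acetonitrile goes with the less negative charge on O7 at the transition state.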